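`COC(OC)[C:3](=[O:6])/[CH:2]=[C:7](/C)[O:9][C:5](C)=O`

Let us start with what the drawing gives us. C5 is the carbonyl carbon of an acetyl group: it bears a methyl group and a doubly bonded oxygen, and it sits on O9. O9 in turn sits on C7, and C7 carries a methyl group of its own and a double bond to C2. C2 bears one hydrogen and links on to C3. C3 is a ketone carbon with its double bond to O6, and its other neighbour is a carbon with two methoxy groups. So we have one chain, O9, C7, C2, C3, O6, with an oxygen at each end and the acetyl group attached at one of them.

Here is the step as we write it on the board: `COC(OC)[C:3](=[O:6])/[CH:2]=[C:7](/C)[O:9][C:5](C)=O>>COC(OC)/[C:3]([O:6][C:5](C)=O)=[CH:2]/[C:7](C)=[O:9]`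

The step drawn here, read from left to right, is a 1,5-shift of an acyl group between the two oxygens of an enol ester of a 1,3-dicarbonyl compound.

Reading the two sides against each other, O6-C5 forms and O9-C5 breaks, and C5 ends up on O6 with its methyl group and carbonyl oxygen still in place. In the drawing the double bonds of the chain swap places as well: C3-C2 rises to a double bond, C7-O9 rises to a double bond, O6-C3 drops to a single bond and C2-C7 drops to a single bond.

Two things are open for us, and the path will answer them as we walk it from the reactant end. We want numbers for this walk, so we fix our terms. Unless something else is named, an energy here is an electronic energy at B3LYP-D3(BJ)/def2-SVP in the gas phase, and a barrier is counted from the minimum at the reactant end of the path. By bond order is meant the Wiberg bond order in the IAO basis.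

We keep our eyes on C5 and on its distances to O6 and O9. 1% into the stretch of the path in which the bonds change, the electronic energy at B3LYP-D3(BJ)/def2-SVP in the gas phase stands at 2.1 kcal/mol above the minimum at the reactant end of the path; O6-C5 is 2.37 Å long (bond order 0.05), O9-C5 is 1.41 Å long (0.92).

Now for the pair of bonds at C5. Do O9-C5 and O6-C5 change together, or one after the other? Along the path O9-C5 and O6-C5 change together. The path has a single stage.

And where on this path does the transition state lie? The transition state lies at 52% of the stretch of the path in which the bonds change. Judged by how far the bond changes have come, the transition state is central.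

How high is it? The climb to that saddle point comes out as a barrier of 12.3 kcal/mol in electronic energy above the minimum at the reactant end of the path at B3LYP-D3(BJ)/def2-SVP in the gas phase. Beside it stands a barrier of 13.8 kcal/mol in electronic energy above the minimum at the reactant end of the path at ωB97M-V/def2-TZVP//B3LYP-D3(BJ)/def2-SVP in the gas phase.

Now we return to O6-C5 and O9-C5, this time beyond the saddle point. 99% into the stretch of the path in which the bonds change, the electronic energy at B3LYP-D3(BJ)/def2-SVP in the gas phase stands at 1.5 kcal/mol above the minimum at the reactant end of the path; O6-C5 is 1.41 Å long (bond order 0.91), O9-C5 is 2.38 Å long (0.06).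

At 99% of that stretch the path is not yet at its end: the energy there lies 2.8 kcal/mol above the minimum at the product end of the path. The calculation gives a -1.3 kcal/mol reaction energy in electronic energy between the minima at the two ends of the path at B3LYP-D3(BJ)/def2-SVP in the gas phase.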